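`N[CH:7]=O.N/[CH:8]=[CH:6]\O`

Two bonds have to form in this step, H7-C8 and C7-C6, and one has to break, C7-H7, while C6-C8 drops to a single bond. The partners are `N[CH:7]=O`, which carries H7 on its carbonyl carbon C7, and `N/[CH:8]=[CH:6]\O`, whose double bond joins C6, bearing the hydroxyl group, to C8, bearing the amino group. In the drawn product `N[CH2:8][C@H:6](O)[C:7](N)=O`, C7 keeps its oxygen and its nitrogen and has exchanged H7 for C6 as a neighbour, while the former H7 is now bonded to C8. Each carbon of the former double bond thus receives one new partner: C6 receives C7, and C8 receives H7.

At the saddle point, the reacting atoms H7, C7, C6 and C8 form a ring of four atoms. This saddle point and the minima on both sides were optimised at B3LYP-D3(BJ)/def2-SVP, and every other level discussed here is a single point on those geometries. Two questions are open. How high does this saddle point stand above the two separated molecules? And how far does that number differ from level to level, for this one case?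

Barriers are counted from the separated molecules; unless something else is named they are given in electronic energy, in the gas phase, at B3LYP-D3(BJ)/def2-SVP. For this saddle point, the calculation finds a barrier of 46.9 kcal/mol in electronic energy above the separated molecules at B3LYP-D3(BJ)/def2-SVP in the gas phase.

The single point taken next uses the same basis set. It yields a barrier of 51.7 kcal/mol in electronic energy above the separated molecules at B3LYP/def2-SVP//B3LYP-D3(BJ)/def2-SVP in the gas phase. Set against B3LYP-D3(BJ)/def2-SVP, B3LYP/def2-SVP//B3LYP-D3(BJ)/def2-SVP raises the barrier, counted from the separated molecules, by 4.7 kcal/mol, both in electronic energy in the gas phase.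

Two single points remain, both with a basis set of another name. One of them comes out with a barrier of 51.3 kcal/mol in electronic energy above the separated molecules at M06-2X/def2-TZVP//B3LYP-D3(BJ)/def2-SVP in the gas phase. Set against B3LYP-D3(BJ)/def2-SVP, M06-2X/def2-TZVP//B3LYP-D3(BJ)/def2-SVP raises the barrier, counted from the separated molecules, by 4.4 kcal/mol, both in electronic energy in the gas phase. The other, on the same geometries, comes out with a barrier of 50.0 kcal/mol in electronic energy above the separated molecules at ωB97M-V/def2-TZVP//B3LYP-D3(BJ)/def2-SVP in the gas phase. Set against B3LYP-D3(BJ)/def2-SVP, ωB97M-V/def2-TZVP//B3LYP-D3(BJ)/def2-SVP raises the barrier, counted from the separated molecules, by 3.1 kcal/mol, both in electronic energy in the gas phase.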